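We begin with the ring of six reacting atoms at the saddle point of this step, `F/[CH:5]=[CH:8]/[CH:6]=[CH2:4].Fc1cccc([CH:9]=[O:2])c1>>Fc1cccc([C@@H:9]2[C@@H:5](F)[CH:8]=[CH:6][CH2:4][O:2]2)c1`. Read around the board, that ring runs C5, C8, C6, C4, O2, C9 and back to C5.

As drawn, from left to right, this step is a hetero-Diels-Alder reaction of a diene with a heterodienophile.

Let us take the drawn structures slowly. In the diene `[CH2:4]=[CH:6]/[CH:8]=[CH:5]/F`, C5 carries the fluorine and C4 is the methylene end. In `[O:2]=[CH:9]c1cccc(F)c1`, C9 carries the fluorinated aryl ring and is double-bonded to O2. Two bonds form, C5-C9 and C4-O2. Within the old diene chain, C5-C8 drops to a single bond, C6-C4 drops to a single bond, and C8-C6 rises to a double bond. C9-O2 drops to a single bond. The product `Fc1cccc([C@H:9]2[O:2][CH2:4][CH:6]=[CH:8][C@@H:5]2F)c1` carries a six-membered ring with one oxygen in it, with the fluorine on C5 and the aryl ring on C9.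

The saddle point is exo, and it was located at B3LYP-D3(BJ)/def2-SVP in the gas phase, as were the minima on both sides. Every other level we discuss today is a single point on those geometries. So we have two questions for the board. How high is this barrier at each level? And what does each change of level do to it?

From here on, unless the sentence names something else, read every energy as electronic energy at B3LYP-D3(BJ)/def2-SVP in the gas phase and every barrier as measured from the separated molecules.

We start with the level that shares its basis set with the geometry's own, and in electronic energy in the gas phase, the change from B3LYP-D3(BJ)/def2-SVP to ωB97X-D/def2-SVP//B3LYP-D3(BJ)/def2-SVP raises the barrier, counted from the separated molecules, by 4.0 kcal/mol. The same functional then appears with the other basis set, and in electronic energy in the gas phase, the change from B3LYP-D3(BJ)/def2-SVP to ωB97X-D/6-311+G(d,p)//B3LYP-D3(BJ)/def2-SVP raises the barrier, counted from the separated molecules, by 6.5 kcal/mol.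

Now the barriers themselves, in the same order. The calculation gives a 21.4 kcal/mol barrier above the separated molecules, in electronic energy at B3LYP-D3(BJ)/def2-SVP in the gas phase. The first single point returns a 25.4 kcal/mol barrier above the separated molecules, in electronic energy at ωB97X-D/def2-SVP//B3LYP-D3(BJ)/def2-SVP in the gas phase. The second single point returns a 27.9 kcal/mol barrier above the separated molecules, in electronic energy at ωB97X-D/6-311+G(d,p)//B3LYP-D3(BJ)/def2-SVP in the gas phase.

Now the reaction energies, with the levels again in that order. We begin from the geometry's own level, with a -22.7 kcal/mol reaction energy between the separate, relaxed molecules of the two sides, in electronic energy at B3LYP-D3(BJ)/def2-SVP in the gas phase. Beside it we write a -28.4 kcal/mol reaction energy between the separate, relaxed molecules of the two sides, in electronic energy at ωB97X-D/def2-SVP//B3LYP-D3(BJ)/def2-SVP in the gas phase. The board ends with a -23.7 kcal/mol reaction energy between the separate, relaxed molecules of the two sides, in electronic energy at ωB97X-D/6-311+G(d,p)//B3LYP-D3(BJ)/def2-SVP in the gas phase.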